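`FC(F)(F)[C:4]([CH:3]=[CH2:5])=[CH2:9].N#C/[CH:6]=[CH:7]/Cl`

Student: When somebody quotes the barrier of this cycloaddition, which number do they mean?

Tutor: Start with the ring of six atoms in which the bonds change: C5, C3, C4 and C9 of the diene `[CH2:5]=[CH:3][C:4](=[CH2:9])C(F)(F)F`, and C6 and C7 of the alkene `N#C/[CH:6]=[CH:7]/Cl`. C4 carries the trifluoromethyl group, C6 the cyano group and C7 the chlorine. Written out with labels, the step is `FC(F)(F)[C:4]([CH:3]=[CH2:5])=[CH2:9].N#C/[CH:6]=[CH:7]/Cl>>N#C[C@@H:6]1[CH2:5][CH:3]=[C:4](C(F)(F)F)[CH2:9][C@H:7]1Cl`. Two bonds form, C5-C6 and C9-C7, and a cyclohexene results. C5-C3 drops to a single bond, C4-C9 drops to a single bond, and C6-C7 drops to a single bond, while C3-C4 rises to a double bond. The transition state treated here is the exo one.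

There is one saddle point, then. How high does it lie above the two molecules, and how does the answer depend on the kind of energy in which it is counted? A convention comes before any value: energies are given in electronic energy at ωB97M-V/def2-TZVP//B3LYP-D3(BJ)/def2-SVP in the gas phase, unless something else is named, and a barrier is counted from the separated molecules.

In that convention the climb to the saddle point comes out as a 19.4 kcal/mol barrier in electronic energy above the separated molecules at ωB97M-V/def2-TZVP//B3LYP-D3(BJ)/def2-SVP in the gas phase. This is the bare value, with the nuclei held still.

The next kind of energy takes in the zero-point energy. Zero-point energy is the vibrational energy that a molecule keeps even in its lowest quantum state, where its atoms still cannot rest. According to the frequencies of the optimised structures, going from electronic energy to electronic energy with zero-point energy at B3LYP-D3(BJ)/def2-SVP in the gas phase raises the barrier, counted from the separated molecules, by 1.5 kcal/mol. The result is a 20.9 kcal/mol barrier in electronic energy with zero-point energy above the separated molecules at ωB97M-V/def2-TZVP//B3LYP-D3(BJ)/def2-SVP in the gas phase.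

What does the thermal correction to enthalpy do? In the calculation, going from electronic energy to enthalpy at B3LYP-D3(BJ)/def2-SVP in the gas phase moves the barrier, counted from the separated molecules, by 0.8 kcal/mol, which counts as about the same.

Now the free energy, where the quoted value changes character. With all vibrations treated as harmonic, going from electronic energy to free energy (harmonic, 1 atm) at B3LYP-D3(BJ)/def2-SVP in the gas phase raises the barrier, counted from the separated molecules, by 14.4 kcal/mol. The same saddle point is then quoted with a 33.8 kcal/mol barrier in free energy (harmonic, 1 atm) above the separated molecules at ωB97M-V/def2-TZVP//B3LYP-D3(BJ)/def2-SVP in the gas phase.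

Two choices remain inside the free energy. One is the standard state: for the harmonic treatment at the other standard state the computed value is a 31.9 kcal/mol barrier in free energy (harmonic, 1 M) above the separated molecules at ωB97M-V/def2-TZVP//B3LYP-D3(BJ)/def2-SVP in the gas phase. The other choice is how the low modes are handled, and with that treatment the calculation arrives at a 34.7 kcal/mol barrier in free energy (low modes after Grimme, 1 atm) above the separated molecules at ωB97M-V/def2-TZVP//B3LYP-D3(BJ)/def2-SVP in the gas phase.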